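Look at this drawing with me, and ask which groups sit on the labelled atoms: `CC(C)/[CH:9]=[S+:7]/[O-:4].C/[CH:8]=[CH:1]\c1ccoc1>>CC(C)[C@@H:9]1[S:7][O:4][C@H:8](C)[C@@H:1]1c1ccoc1`. The step drawn here, read from left to right, is a 1,3-dipolar cycloaddition of a sulfine (a thiocarbonyl oxide) to an alkene. This sulfine has two forms, and this step starts from the one with the larger group on carbon across from the oxygen; its barrier and reaction energy count from that form alone. What does the sulfine carry? Its carbon C9 bears an isopropyl group and one hydrogen and is double-bonded to S7, which carries the formal positive charge; O4, bonded to S7, carries the formal negative charge. And the alkene? You find C8 with a methyl group and one hydrogen, and C1 with one hydrogen and a furan ring, attached through a ring carbon that has no bond to the ring oxygen. The methyl group and the furan ring are drawn cis across C1-C8. Which bonds form? C9-C1 forms, and O4-C8 forms. C9-S7 drops to a single bond, and C1-C8 drops to a single bond. What do you get? An uncharged five-membered ring of C9, S7, O4, C8 and C1, with stereocentres at C9, C8 and C1. At the saddle point the reacting atoms form a ring of five atoms, endo with methyl as the reference group on the alkene. A barrier is counted from the separated molecules; barriers are told in electronic energy, at B3LYP-D3(BJ)/def2-SVP; the geometries are those optimised in the gas phase, and a solvent model enters by single-point energies on them. From the gas phase to a conductor-like polarizable continuum model of toluene this step's barrier goes from 6.7 kcal/mol to 8.2 kcal/mol: a change of +1.5 kcal/mol. Among the steps counted for the class, 492 in all, eight of ten shifts lie from +0.7 kcal/mol to +1.9 kcal/mol, around a median of +1.3 kcal/mol; this step is one of the counted; it lies within that span. If a further step of this class is in question, the barrier in the conductor-like model of toluene is estimated as the one in the gas phase plus 1.3 kcal/mol; the margin on that is 0.6 kcal/mol, the farthest that the span runs from its median; no error of a continuum model is in that margin, only the spread of the shift. For the step at hand, 6.7 kcal/mol plus 1.3 kcal/mol gives 8.0 kcal/mol; in the conductor-like model of toluene the calculation finds 8.2 kcal/mol, a distance of 0.2 kcal/mol, inside the margin; had nothing been added, 1.5 kcal/mol would lie between the two. A basis as small as def2-SVP describes oxidised sulfur poorly. B3LYP-D3(BJ)/def2-SVP puts this step's gas-phase barrier too low: on the same geometries ωB97M-V/def2-TZVP gives 17.9 kcal/mol.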